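On seeing `CC[C:8](=[O:9])C[CH2:3][OH:4]` beside `CC[CH:8]([OH:9])C[CH:3]=[O:4]`, the forecaster thought of an internal exchange of oxidation level. It reasoned that H3 would leave the carbinol carbon C3 as a hydride and settle on the carbonyl carbon C8. It reasoned as well that the hydroxyl hydrogen H4 would pass from O4 to O9 in the same event. With no acid, base or metal at hand, the forecaster concluded that everything would have to happen in one cyclic transition state.

How costly should that be? The forecaster argued that the hydride would have to cross between two carbons with only a single methylene between them. It pictured a tight arc in which the hydrogen could not lie on a straight line between the two carbons, so that both partial bonds to H3 would be bent and weakened. The proton transfer between the oxygens was thought to be easy in itself. The forecaster reasoned that this transfer would be tied to the hard hydride shift and could not bring the cost down by much. A very costly step was therefore expected.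

Where on the path should the saddle point lie? The forecaster judged the two sides to be nearly balanced. It reasoned that the ketone would be somewhat more stable than the aldehyde, while the secondary alcohol would be somewhat more stable than the primary one. From that balance it expected a central transition state, with the hydride about midway between the carbons and the proton about midway between the oxygens. C3-H3 was expected to be noticeably stretched, and O4-H4 was expected to be stretched but not yet broken.

Now the calculation, beginning with what the drawn structures fix. In `CC[C:8](C[CH2:3][OH:4])=[O:9]>>CC[CH:8](C[CH:3]=[O:4])[OH:9]`, C3-H3 breaks and O4-H4 breaks, while C8-H3 forms and O9-H4 forms. The carbon-oxygen bond C3-O4 rises to a double bond and C8-O9 drops to a single bond. At the saddle point the reacting atoms form a ring of six atoms, and the path has a single stage.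

What has become of the bond that gives up the hydride? The optimised structures have C3-H3 at 1.11 Å at the reactant end of the path and C3-H3 at 1.40 Å at the transition state. On this length, the forecast of 1.38 Å for C3-H3 is 0.02 Å shorter than the calculated value and counts as a hit. The acceptor side of the same hydrogen shows C8-H3 at 1.56 Å.

And the hydroxyl bond? It starts with O4-H4 at 0.97 Å at the reactant end of the path, and the saddle point has O4-H4 at 1.39 Å at the transition state. The forecast of 1.20 Å for O4-H4 is 0.19 Å shorter than the calculated value. The new bond of this hydrogen stands with O9-H4 at 1.10 Å.

How far have the four bonds come? A word on the measures is needed here: bond orders are Wiberg bond orders in the IAO basis and charges are IAO charges, at B3LYP-D3(BJ)/def2-SVP. For the hydride, C3-H3 has covered 48% of the way to its product bond order at the transition state, and C8-H3 has covered 38% of the way to its product bond order. For the proton, O4-H4 has covered 67% of the way to its product bond order, and O9-H4 has covered 67% of the way to its product bond order. Over the whole set, on average the four forming and breaking bonds stand at 55% of their change in bond order. Regarding the place of the saddle point on the path, the blind forecast that the transition state would be central holds: the saddle point is central.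

How high is the climb? For the energies, what follows is electronic energy at M06-2X/def2-TZVP on geometries from B3LYP-D3(BJ)/def2-SVP in the gas phase wherever nothing else is named, with each barrier counted from the minimum at the reactant end of the path. The two ends of the path are separated by a reaction energy in electronic energy between the minima at the two ends of the path at M06-2X/def2-TZVP//B3LYP-D3(BJ)/def2-SVP in the gas phase that comes to 3.8 kcal/mol. Two other treatments of the same geometries can be set down before the main one. One gives a barrier of 56.4 kcal/mol in electronic energy above the minimum at the reactant end of the path at B3LYP-D3(BJ)/def2-SVP in the gas phase. The other gives a barrier of 58.8 kcal/mol in electronic energy above the minimum at the reactant end of the path at ωB97M-V/def2-TZVP//B3LYP-D3(BJ)/def2-SVP in the gas phase. The main treatment arrives at a barrier of 59.0 kcal/mol in electronic energy above the minimum at the reactant end of the path at M06-2X/def2-TZVP//B3LYP-D3(BJ)/def2-SVP in the gas phase. As to this height, the blind forecast of 44.0 kcal/mol for the barrier in electronic energy above the minimum at the reactant end of the path at M06-2X/def2-TZVP//B3LYP-D3(BJ)/def2-SVP in the gas phase lies 15.0 kcal/mol under the calculated value.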